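Student: How far does the barrier of this rearrangement depend on the level at which it is evaluated?

Start with what the drawing tells you. The reactant is `C/[C:2](=[C:5](\[O-:7])[CH2:6]C)[NH+:3]=[CH2:8]`. C2 carries a methyl group and is double-bonded to C5. C5 bears the negatively charged oxygen O7 and the methylene carbon C6 of an ethyl group. On the other side of C2 sits the positively charged nitrogen N3, which holds one hydrogen and is double-bonded to the terminal methylene carbon C8. The product is `C[C:2](=[C:5]=[O:7])[NH:3][CH2:8][CH2:6]C`. Compare the two and the changes can be read off. C6-C5 breaks, so the ethyl group leaves C5. C8-C6 forms, and the ethyl group ends up on C8 as part of a propyl chain on N3. C8-N3 drops to a single bond, and C5-O7 rises to a double bond. Both formal charges are gone in the product, and C5 is left with two double bonds, one to C2 and one to O7.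

An alkyl group therefore moves from one carbon to another in the same step. How high is the saddle point for that migration? How does the product minimum stand against the reactant minimum? And what happens to each number when other levels are applied to the same set of optimised structures?

One convention comes before any energy: what follows is electronic energy at B3LYP-D3(BJ)/def2-SVP in the gas phase wherever nothing else is named, with each barrier counted from the minimum at the reactant end of the path.

For the height of the saddle point, with the saddle point and the minima on both sides kept as optimised at B3LYP-D3(BJ)/def2-SVP, the barrier in electronic energy above the minimum at the reactant end of the path in the gas phase comes to 47.6 kcal/mol at B3LYP-D3(BJ)/def2-SVP, 48.6 kcal/mol at B3LYP/def2-SVP, 47.0 kcal/mol at M06-2X/def2-TZVP and 45.2 kcal/mol at ωB97M-V/def2-TZVP.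

Now the reaction energies, in the same order of levels. The geometry's own level yields a reaction energy in electronic energy between the minima at the two ends of the path at B3LYP-D3(BJ)/def2-SVP in the gas phase that comes to -6.4 kcal/mol. The next single point has a reaction energy in electronic energy between the minima at the two ends of the path at B3LYP/def2-SVP//B3LYP-D3(BJ)/def2-SVP in the gas phase that comes to -6.9 kcal/mol. Then comes a reaction energy in electronic energy between the minima at the two ends of the path at M06-2X/def2-TZVP//B3LYP-D3(BJ)/def2-SVP in the gas phase that comes to -11.5 kcal/mol. The fourth evaluation returns a reaction energy in electronic energy between the minima at the two ends of the path at ωB97M-V/def2-TZVP//B3LYP-D3(BJ)/def2-SVP in the gas phase that comes to -13.5 kcal/mol.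

That leaves the shifts of the barrier against the geometry's own level. Going from B3LYP-D3(BJ)/def2-SVP to B3LYP/def2-SVP//B3LYP-D3(BJ)/def2-SVP, in electronic energy in the gas phase, moves the barrier, counted from the minimum at the reactant end of the path, by 1.0 kcal/mol, which counts as about the same. Going from B3LYP-D3(BJ)/def2-SVP to M06-2X/def2-TZVP//B3LYP-D3(BJ)/def2-SVP, in electronic energy in the gas phase, moves the barrier, counted from the minimum at the reactant end of the path, by 0.6 kcal/mol, which counts as about the same. Going from B3LYP-D3(BJ)/def2-SVP to ωB97M-V/def2-TZVP//B3LYP-D3(BJ)/def2-SVP, in electronic energy in the gas phase, lowers the barrier, counted from the minimum at the reactant end of the path, by 2.4 kcal/mol.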